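`CC[CH2:2][S:9][S@@:3](C)=[O:5]`

A ring of five atoms at the saddle point, C2, S9, S3, O5 and H2, is where the bonds change in `CC[CH2:2][S:9][S@@:3](C)=[O:5]>>CC[CH:2]=[S:9].C[S:3][OH:5]`. As drawn, from left to right, this step is a syn elimination of a thiosulfinate over five centres, giving a thiocarbonyl compound and a sulfenic acid. The reactant `CC[CH2:2][S:9][S@@:3](C)=[O:5]` carries a propyl group on S9, and the methylene carbon C2 of that group, bonded to S9, bears H2 and an ethyl group. S9 is joined to S3, a stereogenic sulfur that bears a methyl group and the doubly bonded oxygen O5. H2-C2 breaks, S9-S3 breaks, and H2-O5 forms. C2-S9 rises to a double bond. S3-O5 drops to a single bond. The products are the thiocarbonyl compound `CC[CH:2]=[S:9]`, with S9 terminal on C2, and the sulfenic acid `C[S:3][OH:5]`, in which S3 carries the methyl group and O5 now carries the former H2. One level throughout, B3LYP-D3(BJ)/def2-SVP, gas phase, geometries and harmonic frequencies included; in this class one molecule passes through the saddle point; each barrier is taken from the reactant at its lowest located minimum. The zero-point energy is the vibrational energy left at absolute zero; the saddle point's share less the starting point's is added to the electronic barrier. -3.7 kcal/mol: that is the correction of this step, whose barrier is 17.0 kcal/mol in electronic energy and 13.3 kcal/mol with zero-point energy. Four in five of 96 counted steps of the class show a correction from -3.9 kcal/mol to -3.3 kcal/mol, median -3.5 kcal/mol; this step's correction lies inside that range. Expect a further step's barrier with zero-point energy to be its electronic barrier less 3.5 kcal/mol, with a margin of 0.4 kcal/mol, as in at least four of five counted steps of the class. The rule's answer for this step is 13.5 kcal/mol, the calculated barrier 13.3 kcal/mol; they part by 0.2 kcal/mol: inside the margin. A basis as small as def2-SVP describes oxidised sulfur poorly. This step's electronic barrier is better taken from ωB97M-V/def2-TZVP, which on the same geometries gives 27.9 kcal/mol.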